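Look first at what the forecaster could see, and what it could not: the structures and the bonds that change lay before it, and no number of the calculation did. You have the same starting point, so here is the reaction as drawn: `C1CC1[N+:1](=[CH2:9])[O-:2].CO[C:3](C)=[CH2:6]>>CO[C@@:3]1(C)[O:2][N:1](C2CC2)[CH2:9][CH2:6]1`. As drawn, from left to right, this step is a 1,3-dipolar cycloaddition of a nitrone to an alkene. Partner A is `[CH2:9]=[N+:1]([O-:2])C1CC1`, which bears N1, O2 and C9, and partner B is `[CH2:6]=[C:3](C)OC`, which bears C3 and C6.

Read the drawing with me. In partner A, C9 is a methylene end joined by a double bond to N1, which also carries O2 and a cyclopropyl group. In partner B, C6 is a terminal methylene, and C3 bears a methyl and a methoxy group. C9-C6 and O2-C3 form, and the product holds a five-membered ring of O2, N1, C9, C6 and C3.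

What could the forecaster make of that? It reasoned that the methoxy group would donate into the double bond. It argued that C6 would then be the nucleophilic end of the alkene and C3 the electrophilic end. The forecaster reasoned that C9 should be the electrophilic end of the dipole and O2 the nucleophilic one. It reasoned that the methoxy group should stabilise partial positive character at C3, and that O2-C3 would stay the longer of the two forming bonds. How high should the climb be? The forecaster judged that it should sit close to that of a typical nitrone addition to a simple alkene. It reasoned that the donor group and dispersion would lower the barrier somewhat, and that the entropy cost of bringing two molecules together would raise it in free energy. The forecaster judged that the forming bonds would be partly developed and the ring still open, and it expected a central transition state.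

Now open the calculation. Along the path the bonds change in one stage. How long are the forming bonds at the saddle point? The optimised structure has C9-C6 measuring 2.11 Å at the transition state. The forecast of 2.15 Å for C9-C6 is 0.04 Å longer than the calculated value and counts as a hit. At the other end of the forming ring you find O2-C3 measuring 2.31 Å. For this carbon-oxygen bond, the forecast of 2.35 Å for O2-C3 is 0.04 Å longer than the calculated value and counts as a hit.

Lengths are one measure, and bond orders are another. The charges are IAO charges and the bond orders are of Wiberg's kind, in the IAO basis, at B3LYP-D3(BJ)/def2-SVP. The saddle point carries a C9-C6 bond order of 0.43 at the transition state and an O2-C3 bond order of 0.24. Among the bonds already present, you read a C9-N1 bond order of 1.36, a C6-C3 bond order of 1.45 and an N1-O2 bond order of 1.18. How far have the forming bonds come? C9-C6 stands at 43% of its change in bond order, and O2-C3 stands at 26% of its change in bond order. On average the two forming bonds stand at 35% of their change in bond order. So where on the path does this saddle point stand? The blind forecast that the transition state would be central does not hold: this is an early transition state.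

Turn now to the partners themselves. Partner B has given up 0.10 e of charge at the transition state, and partner A has taken up 0.10 e of charge at the transition state. We come to energies next, and here the level is B3LYP-D3(BJ)/def2-TZVP//B3LYP-D3(BJ)/def2-SVP in the gas phase, energies are told in free energy (harmonic, 1 M) and a barrier is measured from the separated molecules, save where something else is named. Between the frontier orbitals, the gap from the HOMO of partner B to the LUMO of partner A at B3LYP-D3(BJ)/def2-SVP, 5.3 eV, is smaller than the gap from the HOMO of partner A to the LUMO of partner B at B3LYP-D3(BJ)/def2-SVP, 7.0 eV. Across the whole step the calculation puts a reaction energy of -11.8 kcal/mol at B3LYP-D3(BJ)/def2-TZVP//B3LYP-D3(BJ)/def2-SVP in the gas phase, in free energy (harmonic, 1 M), between the separate, relaxed molecules of the two sides.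

What does reaching the saddle point cost in electronic energy? The 15.2 kcal/mol of electronic energy to distort partner A, the 13.1 kcal/mol of electronic energy to distort partner B and the electronic interaction energy of -20.1 kcal/mol between them add up to the barrier of 8.2 kcal/mol in electronic energy above the separated molecules at B3LYP-D3(BJ)/def2-SVP in the gas phase. And how high is the barrier in free energy, across several functionals? On the geometries optimised at B3LYP-D3(BJ)/def2-SVP, the saddle point's and those of the minima on both sides, the barrier in free energy (harmonic, 1 M) above the separated molecules in the gas phase comes to 20.9 kcal/mol at B3LYP-D3(BJ)/def2-SVP, 26.0 kcal/mol at M06-2X/6-311+G(d,p), 25.4 kcal/mol at PBE0-D3(BJ)/def2-TZVP, 27.5 kcal/mol at ωB97M-V/def2-TZVP and 26.5 kcal/mol at B3LYP-D3(BJ)/def2-TZVP. The blind forecast of 21.5 kcal/mol for the barrier in free energy (harmonic, 1 M) above the separated molecules at B3LYP-D3(BJ)/def2-TZVP//B3LYP-D3(BJ)/def2-SVP in the gas phase lies 5.0 kcal/mol under the calculated value. For steps of this kind the more reliable ωB97M-V/def2-TZVP puts the reaction energy about 12 kcal/mol lower than B3LYP-D3(BJ)/def2-TZVP does, which would make it about -24 kcal/mol in free energy for this step.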